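`C[B:8](C)[C@H:2]1[CH:4]=[CH:5][CH:1]=[C:3]1c1cccc(Cl)c1>>C[B:8](C)[C@@H:4]1[CH:2]=[C:3](c2cccc(Cl)c2)[CH:1]=[CH:5]1`

`C[B:8](C)[C@H:2]1[CH:4]=[CH:5][CH:1]=[C:3]1C1CC1>>C[B:8](C)[C@@H:4]1[CH:2]=[C:3](C2CC2)[CH:1]=[CH:5]1`

The two reactions drawn here belong to one class: read from left to right, each is a [1,5]-sigmatropic shift of a boryl group around a cyclopentadiene ring.

The 3-chlorophenyl member and the cyclopropyl member share the same core. Each reactant is a five-membered carbon ring with two double bonds and one saturated ring carbon. That saturated carbon is C2, which carries a hydrogen and the boron atom B8, and B8 carries two methyl groups. Going around the ring, the atoms run C2, C4, C5, C1, C3 and back to C2, with double bonds at C4-C5 and C1-C3.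

In each reaction, B8-C2 breaks and B8-C4 forms. C2 and C4 are directly bonded, so boron ends up on the neighbouring ring carbon. In the same step, C2-C3 rises to a double bond and C5-C1 rises to a double bond, while C4-C5 drops to a single bond and C1-C3 drops to a single bond.

One group differs. The 3-chlorophenyl member has a benzene ring with chlorine meta to the point of attachment. The cyclopropyl member has a three-membered carbon ring instead. In both, this group sits on C3, which is bonded directly to C2, the atom that loses its bond to boron. C3 has no bond to C4, and C2 lies between them. Each product is again a cyclopentadiene ring, now with C4 as its saturated carbon, holding a hydrogen and B8, and with the group still on C3.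

All barriers here come from one level, B3LYP-D3(BJ)/def2-SVP, in the gas phase; both members' barriers are counted from the reactant at its lowest located minimum; each structure is optimised at B3LYP-D3(BJ)/def2-SVP, and the harmonic frequencies are computed on it at the same level; gaps of 1.0 kcal/mol or less are left uncalled; 298.15 K and 1 atm, ideal gas, are the conditions of the free energies.

In electronic energy the barrier is 5.0 kcal/mol for the 3-chlorophenyl member and 3.6 kcal/mol for the cyclopropyl member: the cyclopropyl member has the lower barrier, by 1.4 kcal/mol.

The 3-chlorophenyl member comes to a barrier of 5.8 kcal/mol in free energy, the cyclopropyl member to one of 4.2 kcal/mol; the gap is 1.6 kcal/mol, and the lower barrier is the cyclopropyl member's.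

With the change of the kind of energy the 3-chlorophenyl member's barrier moves by +0.8 kcal/mol and the cyclopropyl member's by +0.6 kcal/mol: the gap (the cyclopropyl member's barrier less the 3-chlorophenyl member's) goes from -1.4 kcal/mol to -1.6 kcal/mol and so moves by 0.2 kcal/mol.

Across 71 counted pairs of 53 reactions in this class, the same change of the kind of energy moves a barrier by 0.6 kcal/mol in the median and a pair's gap by 0.3 kcal/mol, sizes without sign; eight of ten gaps move by 0.7 kcal/mol or less; among the 45 pairs with a called gap in electronic energy the order is the same in free energy for 36, the other way round for none and too close to call for 9; this pair is one of those counted.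

Turning to a further pair of the class, the gap in free energy is usually found within 0.7 kcal/mol of the gap in electronic energy; the barriers themselves move at least twice as far: 0.6 kcal/mol in the median against 0.3 kcal/mol; how true the harmonic treatment is lies outside these numbers.

For this pair the gap's move is 0.2 kcal/mol: within the 0.7 kcal/mol that covers eight cases of ten; the pair's order holds: the cyclopropyl member has the lower barrier in electronic energy and in free energy.

How often such an estimate holds was counted on some computed cases of the class; for further cases it may hold less often.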